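`CC(=O)O/[CH:2]=[CH:4]/[CH:8]=[CH2:9].c1cc(C[CH:7]=[O:6])co1`

I start with what is drawn. C2 carries the acetoxy group and stands at one end of the four-carbon chain C2, C4, C8, C9. C9 is a bare methylene end. C7 is an aldehyde carbon double-bonded to O6, and a methylene links C7 to a furan ring. The step is `CC(=O)O/[CH:2]=[CH:4]/[CH:8]=[CH2:9].c1cc(C[CH:7]=[O:6])co1>>CC(=O)O[C@@H:2]1[CH:4]=[CH:8][CH2:9][C@H:7](Cc2ccoc2)[O:6]1`.

As drawn, from left to right, this step is a hetero-Diels-Alder reaction of a diene with a heterodienophile.

I read off the changes. C9-C7 forms, and C2-O6 forms. C4-C2 drops to a single bond, and so does C9-C8. C8-C4 rises to a double bond, and C7-O6 drops to a single bond. The drawn product holds a six-membered ring containing O6, and C2 now carries both O6 and the acetoxy group. The transition state is endo, and its reacting atoms form a ring of six.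

How hard should this be? The forecaster reasoned that an aldehyde with no Lewis acid would be a poor partner. It reasoned that an asynchronous, polarized transition state would help, but it expected the weakness of the aldehyde to dominate the climb. The forecaster judged that swapping a carbon-oxygen and a carbon-carbon pi bond for two sigma bonds would release energy, though less than with an all-carbon partner. It thought that the acetal-like carbon C2 would add some driving force.

Before any number, I fix the terms: unless something else is named, an energy here is an electronic energy at ωB97M-V/def2-TZVP on geometries from B3LYP-D3(BJ)/def2-SVP in the gas phase and a barrier is counted from the separated molecules. The calculation finds a barrier of 19.4 kcal/mol at ωB97M-V/def2-TZVP//B3LYP-D3(BJ)/def2-SVP in the gas phase, in electronic energy, above the separated molecules. Turning to the height of the climb, the blind forecast of 29.0 kcal/mol for the barrier in electronic energy above the separated molecules at ωB97M-V/def2-TZVP//B3LYP-D3(BJ)/def2-SVP in the gas phase proved 9.6 kcal/mol too high.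

Now I walk through the kinds of energy. Next comes a barrier of 21.8 kcal/mol at ωB97M-V/def2-TZVP//B3LYP-D3(BJ)/def2-SVP in the gas phase, in electronic energy with zero-point energy, above the separated molecules. Enthalpy brings a barrier of 20.7 kcal/mol at ωB97M-V/def2-TZVP//B3LYP-D3(BJ)/def2-SVP in the gas phase, in enthalpy, above the separated molecules.

The free energy of activation is the difference in Gibbs free energy between the saddle point and the starting molecules, the quantity that enters a rate.

The harmonic treatment yields a barrier of 35.9 kcal/mol at ωB97M-V/def2-TZVP//B3LYP-D3(BJ)/def2-SVP in the gas phase, in free energy (harmonic, 1 atm), above the separated molecules. Treating the low modes after Grimme yields a barrier of 36.7 kcal/mol at ωB97M-V/def2-TZVP//B3LYP-D3(BJ)/def2-SVP in the gas phase, in free energy (low modes after Grimme, 1 atm), above the separated molecules. With the standard state changed, I land on a barrier of 34.8 kcal/mol at ωB97M-V/def2-TZVP//B3LYP-D3(BJ)/def2-SVP in the gas phase, in free energy (low modes after Grimme, 1 M), above the separated molecules. The harmonic treatment on that standard state stands at a barrier of 34.0 kcal/mol at ωB97M-V/def2-TZVP//B3LYP-D3(BJ)/def2-SVP in the gas phase, in free energy (harmonic, 1 M), above the separated molecules.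

Where does the step lead? The path ends with a reaction energy of -23.7 kcal/mol at ωB97M-V/def2-TZVP//B3LYP-D3(BJ)/def2-SVP in the gas phase, in electronic energy, between the minima at the two ends of the path. The step also shows a reaction energy of -20.9 kcal/mol at B3LYP-D3(BJ)/def2-SVP in the gas phase, in electronic energy, between the minima at the two ends of the path. The two sides show a reaction energy of -34.5 kcal/mol at ωB97M-V/def2-TZVP//B3LYP-D3(BJ)/def2-SVP in the gas phase, in electronic energy, between the separate, relaxed molecules of the two sides. As for the overall energy change, the blind forecast of -13.0 kcal/mol for the reaction energy in electronic energy between the separate, relaxed molecules of the two sides at ωB97M-V/def2-TZVP//B3LYP-D3(BJ)/def2-SVP in the gas phase proved 21.5 kcal/mol too high.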